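`C/[N:8]=[C:4](\C)[N:6]=[C:7](C)C`

Bonds to make and break come before anything else. C7-N8 forms. That is the only new bond, and as drawn nothing breaks outright. Three other bonds change their order. C7-N6 drops to a single bond. C4-N6 rises to a double bond. C4-N8 drops to a single bond.

Now I check this on the structures. The reactant is `C/[N:8]=[C:4](\C)[N:6]=[C:7](C)C`. N8 carries a methyl group and is doubly bonded to C4. C4 carries a methyl group and is singly bonded to N6. N6 is doubly bonded to C7, and C7 carries two methyl groups. The chain runs N8, C4, N6, C7. Its two ends are N8 and C7, so joining them closes a ring. The product is `C[N:8]1[C:7](C)(C)[N:6]=[C:4]1C`. I count its ring: N8, C7, N6, C4. Four atoms, with one double bond left, between N6 and C4. Good, the bookkeeping is consistent.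

What does the saddle point look like? The reacting atoms form a ring of four atoms there. I commit to that and move on.

Now I need an energy, and I need to know what kind. To fix the convention: what follows is electronic energy at B3LYP-D3(BJ)/def2-SVP in the gas phase wherever nothing else is named, with each barrier counted from the minimum at the reactant end of the path. The saddle point and the minima on both sides were optimised at that level. Every other level here is a single point on those geometries.

How high is the climb at the geometry's own level? I find a barrier in electronic energy above the minimum at the reactant end of the path at B3LYP-D3(BJ)/def2-SVP in the gas phase that comes to 31.6 kcal/mol. And where does the product end lie? The same calculation has a reaction energy in electronic energy between the minima at the two ends of the path at B3LYP-D3(BJ)/def2-SVP in the gas phase that comes to 7.6 kcal/mol.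

What happens to these numbers at the other levels? I take them one name at a time.

I begin with the level without the dispersion term. The single points yield a barrier in electronic energy above the minimum at the reactant end of the path at B3LYP/def2-SVP//B3LYP-D3(BJ)/def2-SVP in the gas phase that comes to 32.0 kcal/mol. As for the shift, set against B3LYP-D3(BJ)/def2-SVP, B3LYP/def2-SVP//B3LYP-D3(BJ)/def2-SVP moves the barrier, counted from the minimum at the reactant end of the path, by 0.5 kcal/mol, which counts as about the same, both in electronic energy in the gas phase. For the ring closure as a whole I get a reaction energy in electronic energy between the minima at the two ends of the path at B3LYP/def2-SVP//B3LYP-D3(BJ)/def2-SVP in the gas phase that comes to 8.4 kcal/mol.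

The next name differs in both parts. Here the step has a barrier in electronic energy above the minimum at the reactant end of the path at M06-2X/def2-TZVP//B3LYP-D3(BJ)/def2-SVP in the gas phase that comes to 33.9 kcal/mol. Set against B3LYP-D3(BJ)/def2-SVP, M06-2X/def2-TZVP//B3LYP-D3(BJ)/def2-SVP raises the barrier, counted from the minimum at the reactant end of the path, by 2.3 kcal/mol, both in electronic energy in the gas phase. Between the two ends there is a reaction energy in electronic energy between the minima at the two ends of the path at M06-2X/def2-TZVP//B3LYP-D3(BJ)/def2-SVP in the gas phase that comes to 6.0 kcal/mol.

One level is left. Its single points come out with a barrier in electronic energy above the minimum at the reactant end of the path at ωB97M-V/def2-TZVP//B3LYP-D3(BJ)/def2-SVP in the gas phase that comes to 31.5 kcal/mol. The ends are separated by a reaction energy in electronic energy between the minima at the two ends of the path at ωB97M-V/def2-TZVP//B3LYP-D3(BJ)/def2-SVP in the gas phase that comes to 4.8 kcal/mol. And the shift of the barrier? Set against B3LYP-D3(BJ)/def2-SVP, ωB97M-V/def2-TZVP//B3LYP-D3(BJ)/def2-SVP moves the barrier, counted from the minimum at the reactant end of the path, by 0.1 kcal/mol, which counts as about the same, both in electronic energy in the gas phase.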